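`C[C:5](C)=[CH:9]C(F)(F)F.CC(C)[C:10](=[O:7])[O:4][OH:2]>>C[C:5]1(C)[C@H:9](C(F)(F)F)[O:2]1.CC(C)[C:10]([OH:7])=[O:4]`

`C[C:5](C)=[CH:9]C(F)F.CC(C)[C:10](=[O:7])[O:4][OH:2]>>C[C:5]1(C)[C@H:9](C(F)F)[O:2]1.CC(C)[C:10]([OH:7])=[O:4]`

The pair shown is made of two reactions of a single class: from left to right as drawn, an epoxidation of an alkene by a peracid (the Prilezhaev reaction) each time.

One atom separates the two reactions: the trifluoromethyl member has three fluorines on the carbon attached to C9, and the difluoromethyl member has two fluorines and a hydrogen there. The left-hand side of each reaction holds two molecules, an alkene and a peracid. The alkene has the double bond C5-C9, with two methyl groups on C5 and, on C9, a hydrogen and the fluorinated group. The peracid has an isopropyl group on C10, which also bears the doubly bonded O7 and the singly bonded O4; O4 is joined to O2, and O2 bears H2. The right-hand side also holds two molecules, an epoxide and a carboxylic acid. An epoxide is a three-membered ring. In both members, C5-O2 and C9-O2 form and close that ring, and H2-O7 forms on the acid. O2-O4 and O2-H2 break. C5-C9 drops to a single bond, C10-O7 drops to a single bond, and O4-C10 rises to a double bond. The group that differs stands directly on C9, an atom whose bonds change, on both sides: on the left on a carbon of the double bond, on the right on a carbon of the ring.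

Only the medium changes; the reaction energies stay electronic and at B3LYP-D3(BJ)/def2-SVP; structures are not part of the comparison: reactants and products are the gas-phase ones in both media; reaction energies are ranked with their signs, the more negative being the lower, and not ranked at 1.0 kcal/mol or less apart; a reaction energy is, for both members, the difference between the separate, relaxed molecules of the two sides, left-hand side subtracted from right-hand side.

In the gas phase the reaction energy of the trifluoromethyl member is -48.6 kcal/mol and that of the difluoromethyl member -50.1 kcal/mol: the difluoromethyl member is lower in reaction energy by 1.5 kcal/mol.

Taken in a conductor-like polarizable continuum model of acetonitrile, the reaction energy is -50.5 kcal/mol in the trifluoromethyl member's case and -51.6 kcal/mol in the difluoromethyl member's; the difference comes to 1.1 kcal/mol, and the lower value belongs to the difluoromethyl member.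

Subtracting the trifluoromethyl member's reaction energy from the difluoromethyl member's gives the energy of a formal exchange: the difluoromethyl member's reaction forwards, the trifluoromethyl member's backwards.

The shifts from the gas phase to the conductor-like model of acetonitrile are -1.9 kcal/mol (the trifluoromethyl member) and -1.5 kcal/mol (the difluoromethyl member); the difference was -1.5 kcal/mol and becomes -1.1 kcal/mol: a change of 0.4 kcal/mol.

For 570 pairs from 412 reactions of the class, one reaction energy shifts by 2.7 kcal/mol and a pair's difference by 0.3 kcal/mol (median sizes); in eight pairs out of ten the difference changes by 0.8 kcal/mol at most; ranking is possible in the gas phase for 314 pairs: in the conductor-like model of acetonitrile the ranking comes out the same in 288, opposite in none, too close to call in 26; that count includes this pair.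

If the pair is a new one of this class, estimate the difference in the conductor-like model of acetonitrile by the one in the gas phase; eight times out of ten the two lie within 0.8 kcal/mol; of the 314 ranked pairs the ranking survives in 288; single reaction energies are shifted at least twice as much, 2.7 kcal/mol against 0.3 kcal/mol in the median; whether the continuum model is right in itself, these counts do not say.

This pair's own difference changes by 0.4 kcal/mol between the two settings, within the rule's 0.8 kcal/mol; in the gas phase as in the conductor-like model of acetonitrile, the lower reaction energy belongs to the difluoromethyl member.

How often such an estimate holds was counted on some computed cases of the class; for further cases it may hold less often.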